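Question: for the ring closure `O=[C:2]=[CH:3]F.C1[CH:4]=[CH:5]1>>O=[C:2]1[C@H:3](F)[C@H:5]2C[C@@H:4]12`, how does the computed barrier depend on the level of theory at which the energy is evaluated?

Answer. Two bonds are made: C3-C5 forms and C2-C4 forms. No bond is broken outright. C3-C2, drawn double in `O=[C:2]=[CH:3]F`, drops to a single bond, and C4-C5, drawn double in `C1[CH:4]=[CH:5]1`, drops to a single bond as well. C2 carries the carbonyl oxygen and C3 carries the fluorine. C4 and C5 already belong to a three-membered ring, so the product `O=[C:2]1[C@H:3](F)[C@H:5]2C[C@@H:4]12` holds a four-membered ring joined to the three-membered one along C4-C5.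

The saddle point and the minima on both sides of it were optimised at B3LYP-D3(BJ)/def2-SVP, and every other level enters as a single-point energy on those geometries. As a convention, unless something else is named, an energy here is an electronic energy at B3LYP-D3(BJ)/def2-SVP in the gas phase, and a barrier is counted from the separated molecules. What is open is this: which way does each of the other levels shift the barrier, by how much, and where do the barriers themselves then stand?

The shifts come before the barriers, beginning with the level that keeps the basis set of the geometry. Set against B3LYP-D3(BJ)/def2-SVP, PBE0-D3(BJ)/def2-SVP//B3LYP-D3(BJ)/def2-SVP lowers the barrier, counted from the separated molecules, by 2.4 kcal/mol, both in electronic energy in the gas phase. Next are the two levels with the Minnesota functional. Set against B3LYP-D3(BJ)/def2-SVP, M06-2X/6-311+G(d,p)//B3LYP-D3(BJ)/def2-SVP raises the barrier, counted from the separated molecules, by 3.3 kcal/mol, both in electronic energy in the gas phase. With the other basis set, set against B3LYP-D3(BJ)/def2-SVP, M06-2X/def2-TZVP//B3LYP-D3(BJ)/def2-SVP raises the barrier, counted from the separated molecules, by 3.9 kcal/mol, both in electronic energy in the gas phase. The remaining pair is treated the same way. Set against B3LYP-D3(BJ)/def2-SVP, ωB97X-D/6-311+G(d,p)//B3LYP-D3(BJ)/def2-SVP raises the barrier, counted from the separated molecules, by 3.8 kcal/mol, both in electronic energy in the gas phase. Finally, set against B3LYP-D3(BJ)/def2-SVP, ωB97X-D/def2-TZVP//B3LYP-D3(BJ)/def2-SVP raises the barrier, counted from the separated molecules, by 4.5 kcal/mol, both in electronic energy in the gas phase.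

Now the barriers themselves. The geometry's own level yields a 4.7 kcal/mol barrier in electronic energy above the separated molecules at B3LYP-D3(BJ)/def2-SVP in the gas phase. The single points then give a 2.3 kcal/mol barrier in electronic energy above the separated molecules at PBE0-D3(BJ)/def2-SVP//B3LYP-D3(BJ)/def2-SVP in the gas phase. After it stands a 7.9 kcal/mol barrier in electronic energy above the separated molecules at M06-2X/6-311+G(d,p)//B3LYP-D3(BJ)/def2-SVP in the gas phase. Its partner has an 8.6 kcal/mol barrier in electronic energy above the separated molecules at M06-2X/def2-TZVP//B3LYP-D3(BJ)/def2-SVP in the gas phase. The calculation finds an 8.5 kcal/mol barrier in electronic energy above the separated molecules at ωB97X-D/6-311+G(d,p)//B3LYP-D3(BJ)/def2-SVP in the gas phase. The series closes with a 9.2 kcal/mol barrier in electronic energy above the separated molecules at ωB97X-D/def2-TZVP//B3LYP-D3(BJ)/def2-SVP in the gas phase.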